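The question: in the reaction `[CH:2]#[N+:6][S-:7].CN(C)C(=O)[CH:8]=[C:9](C)C>>CN(C)C(=O)[C@@H:8]1[S:7][N:6]=[CH:2][C:9]1(C)C`, which bonds change, between which atoms, and what is its barrier?

As drawn, from left to right, this step is a 1,3-dipolar cycloaddition of a nitrile sulfide to an alkene.

The nitrile sulfide `[CH:2]#[N+:6][S-:7]` is a chain of three heavy atoms. C2 at one end bears a single hydrogen, N6 stands in the middle with a formal positive charge, and S7 at the other end bears a formal negative charge and has no further neighbour. C2 and N6 are joined by a triple bond. The alkene `C[C:9](C)=[CH:8]C(=O)N(C)C` has its double bond between C8 and C9. C8 bears one hydrogen and the dimethylamide group, attached through its carbonyl carbon, which also carries the oxygen and the amide nitrogen with its two methyl groups. C9 bears two methyl groups and no hydrogen.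

The two ends of the chain, C2 and S7, are the atoms that bond to the alkene. C2 bonds to C9, the carbon with the two methyl groups, and S7 bonds to C8, the carbon with the dimethylamide group. Two bonds form in this step: C2-C9 and S7-C8. C2-N6 goes from a triple to a double bond, and C9-C8 drops to a single bond. N6 stays bonded to S7, and every group on C2, C8 and C9 stays in place.

The product `CN(C)C(=O)[C@@H:8]1[S:7][N:6]=[CH:2][C:9]1(C)C` has one new five-membered ring, made up of S7, N6, C2, C9 and C8, with a carbon-nitrogen double bond in it and formal charges on none of its atoms. C8 is now a stereocentre, carrying the dimethylamide group, a hydrogen, S7 and C9, and C9 is a quaternary carbon.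

Counted from the separated molecules; in this class two molecules meet at the saddle point; all at B3LYP-D3(BJ)/def2-SVP, geometries and harmonic frequencies too, as ideal gases at 298.15 K and 1 atm each. The Gibbs free energy of activation is the electronic barrier plus the changes in zero-point energy and thermal enthalpy, plus the entropy term, which is minus the temperature times the change in entropy. The barrier goes from 4.6 kcal/mol in electronic energy to 17.7 kcal/mol in free energy: by +13.1 kcal/mol. The entropy term alone comes to +12.5 kcal/mol: at the saddle point two molecules move as one unit, and free motion has turned into vibration. In the 491 reactions counted for this class the median correction is +13.3 kcal/mol, four in five from +12.2 kcal/mol to +14.8 kcal/mol; here it lies inside that range. Among these reactions a correction of +13.3 kcal/mol brought the electronic barrier to the one in free energy, within a margin of 1.5 kcal/mol, in at least four cases in five. Here: 17.9 kcal/mol by the sum, 17.7 kcal/mol by the calculation: 0.2 kcal/mol apart, inside the margin.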